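Let us put the reaction on the board as drawn: `C=[C:2]=[N:3][C:8](=O)[C:9](C)=O>>C=[C:2]([N:3]=[C:8]=O)[C:9](C)=O`. Which has come furthest at the transition state, the bond between the two carbonyl carbons that breaks, or the new bond from the acetyl carbonyl carbon to the central carbon of the cumulated chain?

On the left we have a ketenimine whose nitrogen bears a carbonyl group, and that carbonyl group bears an acetyl group. On the right stands a vinyl isocyanate with the acetyl group on the carbon next to nitrogen. C9-C2 forms, C9-C8 breaks, and the reacting atoms close a ring of four at the transition state.

The Wiberg bond orders (IAO basis, at B3LYP-D3(BJ)/def2-SVP) of the bonds that change, each at the reactant end of the path, at the transition state and at the product end: C9-C2 0.02, 0.31, 0.97; C9-C8 0.88, 0.40, 0.01; N3-C8 1.10, 1.32, 1.95; C2-N3 1.98, 1.38, 1.07.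

C9 is the carbonyl carbon of the acetyl group, the atom that migrates; C8 is the carbonyl carbon it leaves and C2 the ketenimine carbon it joins. In the calculation, of the bonds that form or break, C9-C8, which breaks, has come furthest at the transition state, 56% of its change in bond order, and C9-C2, which forms, least, 30%. Over the bonds that form or break (C9-C2 and C9-C8), and not over those that only change their order, the synchronicity at the transition state comes to 0.71; at 1 all of them would have gone through the same share of their change in bond order.

In e, and once more in the order reactant end of the path, transition state, product end, the labelled atoms bear these IAO charges, at B3LYP-D3(BJ)/def2-SVP: C9 0.34, 0.27, 0.37; C8 0.39, 0.46, 0.50; N3 -0.21, -0.32, -0.27; C2 0.26, 0.23, 0.05.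

N3 is the nitrogen that sits between C2 and C8, the one atom of the four-membered ring that the acetyl group never touches. For this atom we read that on the way to the transition state N3 has become more negative by 0.11 e: the largest such shift among the labelled atoms. By the transition state about half of the shift in charge on the labelled atoms has taken place. The Wiberg orders of an atom's own changing bonds, summed at the reactant end of the path, then at the transition state, then at the product end: N3 (N3-C8 and C2-N3): 3.08, 2.70, 3.02, with its lowest value at the transition state.

For the migration of the acetyl group from C8 to C2 the calculation gives a barrier of 67.8 kcal/mol in electronic energy above the minimum at the reactant end of the path at ωB97M-V/def2-TZVP//B3LYP-D3(BJ)/def2-SVP in the gas phase.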